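Notes to self: one step, one forecast. The forecaster had the structures, the bonds that change, the level and the medium, and it had no number from the calculation. The step it had to reason about is `CC[C:9](=[O:8])/[CH:5]=[C:6](/C)[O:3][C:1](=O)c1ccco1>>CC/[C:9]([O:8][C:1](=O)c1ccco1)=[CH:5]/[C:6](C)=[O:3]`. The step drawn here, read from left to right, is a 1,5-shift of an acyl group between the two oxygens of an enol ester of a 1,3-dicarbonyl compound.

Reading the left side first. C1 is the carbonyl carbon of the furoyl group, and it is bonded to O3. O3 sits on C6, which also carries a methyl group. C6 is double-bonded to C5, which bears one hydrogen, and C5 is joined to C9. C9 carries the ethyl group and the ketone oxygen O8. On the right side, C1 is bonded to O8 in place of O3. So O8-C1 forms and O3-C1 breaks. The drawing also moves the remaining bonding along the chain: C9-C5 rises to a double bond, C6-O3 rises to a double bond, O8-C9 drops to a single bond and C5-C6 drops to a single bond. The furoyl group ends up on the other oxygen. What remains to ask is what the crossing looks like and what it costs.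

Now the forecast. The forecaster reasoned that an ethyl group on one side and a methyl group on the other would differ negligibly in their electronic influence. The two ends should therefore be close in energy, and the saddle point should sit centrally with O8-C1 and O3-C1 of nearly equal length. The forecaster pictured C1 as roughly tetrahedral at the saddle point. It reasoned that both oxygens would be only weakly bound to C1 there, so each partial bond should be stretched accordingly. For the barrier, the forecaster reasoned that the furan ring conjugated to the acyl carbonyl would make C1 somewhat less electrophilic. The forecaster reasoned that bringing O8 up to the acyl group would cost some conjugation in the enone. Both costs should weigh on a gas-phase migration with no catalyst, and the forecaster guessed a barrier from them.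

Now the calculation, bond by bond. Start with the bond that breaks: the calculation has O3-C1 measuring 1.38 Å at the reactant end of the path. The optimised saddle point has O3-C1 measuring 1.70 Å at the transition state. The forecast of 1.93 Å for O3-C1 was 0.23 Å too long.

Now the bond that forms, taken from the other end: the path closes with O8-C1 measuring 1.38 Å at the product end of the path. At the saddle point the computed structure has O8-C1 measuring 1.70 Å at the transition state. The forecast of 1.93 Å for O8-C1 was 0.23 Å too long. O8-C1 at the transition state, 1.70 Å, and O3-C1, 1.70 Å, are about the same.

Next question: how far has the bonding moved at the saddle point? By bond order is meant the Wiberg bond order in the IAO basis, by charge the IAO charge, at B3LYP-D3(BJ)/def2-SVP. The two bonds to C1 show an O8-C1 bond order of 0.51 at the transition state and an O3-C1 bond order of 0.51. Along the chain, the carbon-carbon pair shows a C9-C5 bond order of 1.36 and a C5-C6 bond order of 1.36. The carbon-oxygen pair has a C6-O3 bond order of 1.39 and an O8-C9 bond order of 1.39. Progress for the two bonds to C1 comes next: O8-C1 has covered 51% of the way to its product bond order, and O3-C1 has covered 49% of the way to its product bond order. Averaged up, the two forming and breaking bonds have made 50% of their change in bond order on average. The blind forecast that the transition state would be central holds: the saddle point is central. At the transition state, O8-C1 and O3-C1 are about equally far along, with a synchronicity of 0.98 at the transition state. Along the path O8-C1 and O3-C1 change together, and the path has a single stage.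

The charges on the two oxygens are worth writing down as well. O8 has -0.43 e on O8 at the reactant end of the path, then -0.37 e on O8 at the transition state. O3 has -0.32 e on O3 at the reactant end of the path, then -0.37 e on O3 at the transition state.

Last question: how high is the saddle point? For the energies, what follows is electronic energy at PBE0-D3(BJ)/def2-TZVP on geometries from B3LYP-D3(BJ)/def2-SVP in the gas phase wherever nothing else is named, with each barrier counted from the reactant at its lowest located minimum. Continuum models come next. Going from the gas phase to the SMD (solvation model based on density) continuum model of acetonitrile at B3LYP-D3(BJ)/def2-SVP, in electronic energy, moves the barrier, counted from the reactant at its lowest located minimum, by 0.7 kcal/mol, which counts as about the same. Going from the gas phase to the SMD (solvation model based on density) continuum model of toluene at B3LYP-D3(BJ)/def2-SVP, in electronic energy, moves the barrier, counted from the reactant at its lowest located minimum, by 0.3 kcal/mol, which counts as about the same. Then the levels, with one geometry for all of them. With the saddle point and the minima on both sides kept as optimised at B3LYP-D3(BJ)/def2-SVP, the barrier in electronic energy above the reactant at its lowest located minimum in the gas phase comes to 15.3 kcal/mol at B3LYP-D3(BJ)/def2-SVP, 15.4 kcal/mol at B3LYP-D3(BJ)/def2-TZVP, 17.0 kcal/mol at ωB97X-D/6-311+G(d,p), 16.9 kcal/mol at ωB97X-D/def2-SVP and 14.6 kcal/mol at PBE0-D3(BJ)/def2-TZVP. The blind forecast of 27.0 kcal/mol for the barrier in electronic energy above the reactant at its lowest located minimum at PBE0-D3(BJ)/def2-TZVP//B3LYP-D3(BJ)/def2-SVP in the gas phase was 12.4 kcal/mol too high.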